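`CC(C)C[C@@H:7]1[C:9](C)=[CH:4][C:8]1=O`

On the ring as drawn, C7 carries an isobutyl group and a hydrogen, C9 next to it carries a methyl group, C4 carries one hydrogen, and C8 is a carbonyl carbon with its oxygen. The ring itself is a four-membered carbon ring with a ketone in it. C8 and C7 are joined by a single bond, and the ring double bond joins C9 and C4. Here is the step: `CC(C)C[C@@H:7]1[C:9](C)=[CH:4][C:8]1=O>>CC(C)C/[CH:7]=[C:9](/C)[CH:4]=[C:8]=O`. As drawn, from left to right, this step is an electrocyclic ring opening of a cyclobutenone to a vinylketene.

One molecule goes in and one comes out, with nothing lost and nothing added. Reading across the arrow, C8-C7 breaks. C8-C4 rises to a double bond and C9-C7 rises to a double bond. C4-C9 drops to a single bond. All four of these bonds lie in the ring, and none of them lies in the isobutyl group or the methyl group. The isobutyl group stays on C7, the methyl group stays on C9, and the oxygen stays on C8, which becomes the middle carbon of the ketene. C7 is a stereocentre in the ring. In the product it is a double-bond carbon, and the stereo information of the drawing sits in the new double bond.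

From the structures one would expect a single passage from ring to open chain, with no intermediate on the way. The forecaster reasoned that the isobutyl group would have to swing inward toward C4 to end up on the ketene side of the new double bond. It reasoned that this inward swing should push the barrier up slightly. The forecaster thought that the methyl group and the alkyl group would support the growing conjugated system and offset part of that push. It reasoned that the carbonyl oxygen should ease the break because the electrons of the breaking bond would feed into the carbonyl to build the ketene. The forecaster expected a step close to thermoneutral or mildly uphill, and that should place the transition state near the middle of the path.

Now to what the calculation holds for this molecule. The level is B3LYP-D3(BJ)/def2-SVP in the gas phase and the energies are given in electronic energy, unless something else is named; a barrier is counted from the minimum at the reactant end of the path. Bond orders are Wiberg bond orders in the IAO basis.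

The pair to watch along the path is C8 and C7, the two carbons of the breaking bond. Look at them partway along the stretch of changing bonds. 51% into the stretch of the path in which the bonds change, the electronic energy at B3LYP-D3(BJ)/def2-SVP in the gas phase stands at 27.8 kcal/mol above the minimum at the reactant end of the path; C8-C7 is 2.09 Å long (bond order 0.43).

Where does the transition state lie on that stretch? The transition state comes at 53% of the stretch of the path in which the bonds change. For the breaking bond itself, C8-C7 reaches half of its change at 47% of that stretch. Where position is concerned, the blind forecast that the transition state would be central holds: judged by how far the bond changes have come, the transition state is central.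

How high is the pass that has to be crossed? The calculation gives a barrier in electronic energy above the minimum at the reactant end of the path at B3LYP-D3(BJ)/def2-SVP in the gas phase that comes to 27.8 kcal/mol. Beside it stands a barrier in electronic energy above the minimum at the reactant end of the path at ωB97M-V/def2-TZVP//B3LYP-D3(BJ)/def2-SVP in the gas phase that comes to 30.5 kcal/mol. The blind forecast of 31.0 kcal/mol for the barrier in electronic energy above the minimum at the reactant end of the path at B3LYP-D3(BJ)/def2-SVP in the gas phase lies 3.2 kcal/mol over the calculated value.

Is there a resting place anywhere on the crossing? The blind forecast that the path would run in one stage holds: along the path the bonds change in one stage.

Then comes the far side of the pass. C8 and C7 are again the atoms to look at. 74% into the stretch of the path in which the bonds change, the electronic energy at B3LYP-D3(BJ)/def2-SVP in the gas phase stands at 24.2 kcal/mol above the minimum at the reactant end of the path; C8-C7 is 2.30 Å long (bond order 0.22). At 74% of that stretch the path is not yet at its end: the energy there lies 25.6 kcal/mol above the minimum at the product end of the path. The step as a whole shows a -1.4 kcal/mol reaction energy in electronic energy between the minima at the two ends of the path at B3LYP-D3(BJ)/def2-SVP in the gas phase.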